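Which groups sit on or next to the reacting atoms in `C[C:9](/[CH:8]=[C:6](/c1cccc(F)c1)[CH:7]=[CH2:1])=[C:2]=O>>C[C:9]1=[CH:8][C:6](c2cccc(F)c2)=[CH:7][CH2:1][C:2]1=O`?

As drawn, from left to right, this step is a six-electron ring closure of a dienylketene to a cyclohexa-2,4-dienone.

The two ends of that closure are C2 and C1. C2 carries the oxygen and is double-bonded to C9, a carbon that bears a methyl group. C1 is a methylene end, double-bonded to C7, which bears one hydrogen. The aryl group, a phenyl ring with fluorine meta to its point of attachment, stands on C6, the neighbour of C7. C8, between C6 and C9, bears one hydrogen.

What is the molecule on the left? It is an open chain with the ketene unit at one end and a methylene end at the other. From the ketene unit, the chain continues through two carbon-carbon double bonds joined by a single bond.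

What is the molecule on the right? It is a six-membered ring of carbon atoms that holds a ketone and two carbon-carbon double bonds. The ketone carbon is C2, and its ring neighbours are C9 and C1. C1 is now a ring methylene with two single bonds to carbon.

Which bonds are new, and which are gone? C2-C1 forms, and it is the one new bond between atoms that were apart. No bond breaks outright. C2-C9 drops to a single bond, C9-C8 rises to a double bond, and C8-C6 drops to a single bond. C6-C7 rises to a double bond, and C7-C1 drops to a single bond.

Both levels are run on one set of geometries, from B3LYP-D3(BJ)/def2-SVP; the energies are electronic, in the gas phase; each reaction energy is taken between the minima at the two ends of the path.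

The reaction energy of this step is -33.1 kcal/mol at B3LYP-D3(BJ)/def2-SVP, -30.2 kcal/mol at B3LYP-D3(BJ)/def2-TZVP; that is a shift of +2.9 kcal/mol.

In this class, with 67 steps counted, the same change of level shifts the reaction energy by +2.7 kcal/mol in the median, by +2.2 kcal/mol to +3.1 kcal/mol in eight of ten; among those counted, this step lies inside that span.

On a further step of the class, its reaction energy at B3LYP-D3(BJ)/def2-SVP plus 2.7 kcal/mol stands for the one at B3LYP-D3(BJ)/def2-TZVP, usually to within 0.5 kcal/mol (how far that span reaches from its median); the margin is on the shift between the two levels alone, not on how accurate either level is.

Applied to this step, the rule turns -33.1 kcal/mol into -30.4 kcal/mol (plus 2.7 kcal/mol), where B3LYP-D3(BJ)/def2-TZVP gives -30.2 kcal/mol, 0.2 kcal/mol away, inside the margin.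

How often such an estimate holds was counted on some computed cases of the class; for further cases it may hold less often.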